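Question: how high is the barrier for the rearrangement of `C=COCC(=C)C(C)(C)C` to `C=C(CCC=O)C(C)(C)C`, and what does its transition state look like?

The forecaster could see the two drawn structures, the list of bonds that change, and the level and medium of the calculation. It could see no energy, no length and no bond order. The labelled reaction is `CC(C)(C)[C:9]([CH2:7][O:1][CH:2]=[CH2:6])=[CH2:8]>>CC(C)(C)[C:9](=[CH2:7])[CH2:8][CH2:6][CH:2]=[O:1]`. As drawn, C6-C8 forms and O1-C7 breaks. C2-O1 rises to a double bond and C7-C9 rises to a double bond. C6-C2 drops to a single bond and C9-C8 drops to a single bond. The reacting atoms O1, C2, C6, C8, C9 and C7 close a ring of six atoms at the transition state, and its shape is a chair. The tert-butyl group stands on C9, an atom that belongs to neither C6-C8 nor O1-C7. The vinyl end, C2 and C6, carries only hydrogen atoms.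

From these structures the forecaster reasoned that the unsubstituted vinyl end would push the electron distribution in no particular direction. The forecaster thought that the tert-butyl group on C9 should change the barrier only marginally. It reasoned that nothing in the molecule would give a strong acceleration, so the barrier should lie near the generic value for a neutral shift through a six-membered ring. The forecaster assumed that folding the open chain into the ring would add to the cost in free energy. For the geometry, the forecaster pictured the oxygen-carbon bond as stretched and expected the new carbon-carbon contact to be the longer of the two distances. The forecaster judged that the saddle point would be balanced between the two sides, and it guessed a central transition state.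

Now the calculation, geometry before energy. The bond that breaks starts with O1-C7 measuring 1.43 Å at the reactant end of the path, and the optimised saddle point has O1-C7 measuring 1.94 Å at the transition state. On this distance, the forecast of 1.95 Å for O1-C7 came out 0.01 Å too long, which counts as a hit. The other reacting pair of atoms shows C6-C8 measuring 2.35 Å, on the way to C6-C8 measuring 1.54 Å at the product end of the path. The blind forecast of 2.25 Å for C6-C8 at the transition state came out 0.10 Å too short, which counts as a hit.

How far have the bonds come at that point? A word on the measures: charges are IAO charges and bond orders are Wiberg bond orders in the IAO basis, at B3LYP-D3(BJ)/def2-SVP. The saddle point has a bond order of 0.43 for O1-C7 at the transition state and a bond order of 0.31 for C6-C8. The four bonds of the ring that only change their order are next. The oxygen side carries a bond order of 1.39 for C2-O1 and a bond order of 1.52 for C6-C2. The allyl side carries a bond order of 1.36 for C7-C9 and a bond order of 1.52 for C9-C8. In terms of progress, O1-C7 has covered 54% of the way to its product bond order, and C6-C8 has covered 32% of the way to its product bond order. On average the two forming and breaking bonds stand at 43% of their change in bond order. As to where the saddle point lies between the two sides, the blind forecast that the transition state would be central holds: the saddle point is central.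

The energies remain. Their convention: the level is ωB97M-V/def2-TZVP//B3LYP-D3(BJ)/def2-SVP in the gas phase and the energies are given in free energy (low modes after Grimme, 1 M), unless something else is named; a barrier is counted from the reactant at its lowest located minimum. Across the whole step the computed result is a reaction energy in free energy (low modes after Grimme, 1 M) between the separate, relaxed molecules of the two sides at ωB97M-V/def2-TZVP//B3LYP-D3(BJ)/def2-SVP in the gas phase that comes to -18.0 kcal/mol. The climb to the chair comes out as a barrier in free energy (low modes after Grimme, 1 M) above the reactant at its lowest located minimum at ωB97M-V/def2-TZVP//B3LYP-D3(BJ)/def2-SVP in the gas phase that comes to 32.2 kcal/mol. For the height of the climb, the blind forecast of 30.5 kcal/mol for the barrier in free energy (low modes after Grimme, 1 M) above the reactant at its lowest located minimum at ωB97M-V/def2-TZVP//B3LYP-D3(BJ)/def2-SVP in the gas phase came out 1.7 kcal/mol too low, which counts as a hit.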